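What could the forecaster see, and what was hidden? It saw the drawn reactant `O=C/[C:1](=[N:5]/[H])[O:3][CH:4]=O`, the three products `[H][H]`, `O=C[C:1]#[N:5]` and `O=[C:4]=[O:3]`, the list of bonds that change and the method to be used. It saw no length, no bond order, no charge and no energy.

What do the drawings alone say? H5 sits on the imine nitrogen N5, which is doubly bonded to C1. C1 carries a formyl group and the oxygen O3, and O3 is bonded to the formate carbon C4, which bears H4. Between reactant and products H5-H4 forms, while C4-H4 breaks, N5-H5 breaks and C1-O3 breaks. The reacting atoms H5, N5, C1, O3, C4 and H4 make up a ring of six atoms.

How did the forecaster get from there to a barrier? The forecaster reasoned that joining two hydrogens, one from nitrogen and one from carbon, is a costly motion. It expected the old bonds to hydrogen to be largely gone while the new one would be only partly made. The forecaster argued that the six-membered arrangement would let all bonds shift at once, and that stable products would hold the cost below that of a simple two-centre loss of hydrogen. On the lengths, the forecaster expected the bond from carbon to hydrogen to be stretched appreciably and the one from nitrogen to hydrogen somewhat less. It reasoned that the nitrogen bond is the more polar one and should release its hydrogen more easily. On the position, the forecaster thought that a strong release of energy would pull the saddle point toward the reactant, and that the rearrangement of the heavy atoms would pull it the other way; its guess was a central transition state.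

What must be known before any number is read?

Bond orders (Wiberg, IAO basis) and IAO charges are ours, at B3LYP-D3(BJ)/def2-SVP on the geometries of the data set of Grambow, Pattanaik and Green, as is any energy named at that level. The saddle point and the energies at B97-D3/def2-mSVP are that set's own: enthalpies in the gas phase, each side as the set optimised it, the molecules of a side together as one complex. The set checked that the motion of the imaginary mode fits the bonds that change, and it reports no path followed down from the saddle point.

Where do the two bonds to hydrogen stand in the reactant? The calculation gives a C4-H4 distance of 1.10 Å in the reactant and an N5-H5 distance of 1.03 Å. And at the saddle point? There it gives H5-H4 at 1.00 Å and C4-H4 at 1.35 Å and C1-O3 at 2.13 Å and N5-H5 at 1.28 Å at the transition state. How far has each bond changed? On the two bonds to hydrogen: C4-H4 has made 45% of its change in bond order, and N5-H5 has made 48% of its change in bond order. On the new bond between the hydrogens: H5-H4 has made 34% of its change in bond order. On the bond from C1 to the ester oxygen: C1-O3 has made 74% of its change in bond order. Over the whole set, the four forming and breaking bonds have made 50% of their change in bond order on average.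

What kind of hydrogen is H4? The calculation gives a charge of 0.13 e on H4 in the reactant. At the saddle point it gives a charge of -0.04 e on H4 at the transition state and a charge of 0.22 e on H5.

How high is the climb? The calculation gives a barrier of 45.2 kcal/mol above the reactant. What is returned on the product side? It gives a reaction energy of -2.0 kcal/mol. At this level, the calculation puts the products' complex higher than the forecaster's guess of a strong release of energy implied. For the way back it gives a reverse barrier of 47.2 kcal/mol above the products' complex.

Now the items, one at a time. On the bond from carbon to hydrogen: the blind forecast of 1.40 Å for C4-H4 at the transition state is 0.05 Å longer than the calculated value and counts as a hit. On the bond from nitrogen to hydrogen: the forecast of 1.30 Å for N5-H5 is 0.02 Å longer than the calculated value and counts as a hit. On the position of the saddle point: the blind forecast that the transition state would be central holds: the saddle point is central. On the barrier: the blind forecast of 50.0 kcal/mol for the barrier lies 4.8 kcal/mol over the calculated value.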